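`F[C:4]([CH:7]=[CH2:9])=[CH2:1].CNC(=O)[CH:8]=[CH2:5]`

What happens to the cycloaddition with `[CH2:5]=[CH:8]C(=O)NC` when the fluorine on C4 of the diene is swapped for a methyl group?

Start with the drawings. In `[CH2:9]=[CH:7][C:4](=[CH2:1])F` the fluorine sits on C4, and in `[CH2:9]=[CH:7][C:4](=[CH2:1])C` a methyl group sits on that same carbon. C4 forms no new bond of its own. It stands next to C1, and C1 forms a new bond to C8, the carbon that carries the amide group. At the other end of the diene, C9 forms a new bond to C5, and C7 stands between C9 and C4. The two reactions differ in this one group and in nothing else.

Before any numbers, the forecaster reasoned that the methyl group would push electron density toward C1 and raise the filled orbital of the diene. Fluorine should pull two ways: its lone pairs would enrich C1, while its inductive pull would lower that filled orbital. The forecaster pictured the reaction as driven mainly by the energy match between the diene's filled orbital and the empty orbital of its partner. The forecaster judged that the inductive pull would outweigh the lone-pair donation. The methyl member was expected to have the lower barrier. The forecaster also guessed how large the gap would be for a group at this position.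

Energies are given in electronic energy at ωB97M-V/def2-TZVP//B3LYP-D3(BJ)/def2-SVP in the gas phase, unless something else is named, and a barrier is counted from the separated molecules. The blind forecast that the methyl member would have the lower barrier holds: the barrier in electronic energy above the separated molecules at ωB97M-V/def2-TZVP//B3LYP-D3(BJ)/def2-SVP in the gas phase for the methyl member, 18.0 kcal/mol, is lower than that for the fluoro member, 19.3 kcal/mol. Turning to the size of the effect, the blind forecast of 1.5 kcal/mol for the gap by which the methyl member would lie below the other, both barriers taken in electronic energy above the separated molecules at ωB97M-V/def2-TZVP//B3LYP-D3(BJ)/def2-SVP in the gas phase, came out 0.2 kcal/mol too large, which counts as a hit. Stated as a plain difference, the barrier in electronic energy above the separated molecules at ωB97M-V/def2-TZVP//B3LYP-D3(BJ)/def2-SVP in the gas phase of the methyl member lies 1.3 kcal/mol below that of the fluoro member.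

Now look at each transition state. Both members have a ring of six reacting atoms and are endo, with the amide carbonyl group s-cis to the reacting double bond beside it. The bond to ask about is C1-C8, on the carbon next to the group that varies. Then comes C9-C5, at the other end of the diene. Bond orders are Wiberg bond orders in the IAO basis, at B3LYP-D3(BJ)/def2-SVP. The two members are about the same in the mean share of their change in bond order that the two forming bonds have made, the share of its change in bond order that C9-C5 has made, the share of its change in bond order that C1-C8 has made and the synchronicity, all at the transition state. As to the place on the path, the transition state is early in both members.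

Beyond the transition state the new ring closes, giving `CNC(=O)[C@H:8]1[CH2:5][CH2:9][CH:7]=[C:4](F)[CH2:1]1` and `CNC(=O)[C@H:8]1[CH2:5][CH2:9][CH:7]=[C:4](C)[CH2:1]1`. C7-C4 rises to a double bond, while C4-C1, C9-C7 and C5-C8 each drop to a single bond. For the step as a whole, the reaction energy in electronic energy between the separate, relaxed molecules of the two sides at ωB97M-V/def2-TZVP//B3LYP-D3(BJ)/def2-SVP in the gas phase for the fluoro member, -47.3 kcal/mol, and that for the methyl member, -47.1 kcal/mol, are about the same. One more pair of barriers remains: the barrier in electronic energy above the separated molecules at B3LYP-D3(BJ)/def2-SVP in the gas phase for the fluoro member, 12.4 kcal/mol, is higher than that for the methyl member, 10.7 kcal/mol.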